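`O=[C:4]1[CH2:1]/[C:8](=C\Cc2ccccc2)[O:5]1>>O=[C:4]=[O:5].C(Cc1ccccc1)=[C:8]=[CH2:1]`

`O=[C:4]1[CH2:1]/[C:8](=C\OC(F)(F)F)[O:5]1>>O=[C:4]=[O:5].FC(F)(F)OC=[C:8]=[CH2:1]`

The two reactions drawn here belong to one class: read from left to right, each is a loss of carbon dioxide from a 4-alkylidene beta-lactone to an allene.

What stays the same in both reactions is the core, a four-membered lactone ring with an exocyclic double bond. Going round the ring, the methylene carbon C1 is bonded to the carbonyl carbon C4, C4 to the ring oxygen O5, O5 to C8, and C8 back to C1. In the benzyl member and the trifluoromethoxy member alike, C1-C4 breaks and O5-C8 breaks. No new bond forms between separate atoms. C1-C8 rises to a double bond, and C4-O5 rises to a double bond.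

The one group that is changed sits on the outer carbon of the exocyclic double bond, a carbon with no label. The benzyl member has a methylene joined to a phenyl ring there. The trifluoromethoxy member has an oxygen there, bonded to a carbon with three fluorines. The carbon that bears the group is bonded to C8, which puts the group next to a reacting atom and off the ring. Each reaction gives carbon dioxide, built from C4 and O5 with the carbonyl oxygen, and an allene whose chain runs from C1 through C8 to the carbon that bears the group.

The zero of both barriers is the reactant at its lowest located minimum; gaps of 1.0 kcal/mol or less are left uncalled; the numbers compared are electronic energies at B3LYP-D3(BJ)/def2-SVP; the energies in both media rest on the geometries optimised in the gas phase. In the gas phase one finds a barrier of 47.5 kcal/mol for the benzyl member and of 52.3 kcal/mol for the trifluoromethoxy member; the gap is 4.8 kcal/mol, and the lower barrier is the benzyl member's. In a conductor-like polarizable continuum model of toluene the calculation gives 45.9 kcal/mol for the benzyl member and 52.3 kcal/mol for the trifluoromethoxy member, a gap of 6.4 kcal/mol with the benzyl member as the lower. The barriers move by -1.6 kcal/mol for the benzyl member and by 0.0 kcal/mol for the trifluoromethoxy member between the gas phase and the conductor-like model of toluene; the gap, the trifluoromethoxy member's barrier less the benzyl member's, goes from +4.8 kcal/mol to +6.4 kcal/mol: a move of 1.6 kcal/mol. With 48 pairs of 48 reactions of this class counted, the sizes of the moves have these medians: 1.3 kcal/mol for a barrier, 0.7 kcal/mol for a gap; for eight of ten gaps the move is 1.3 kcal/mol or less; of the 35 pairs whose gap is called in the gas phase, the order in the conductor-like model of toluene is the same in 32, the reverse in none and too close to call in 3; this pair is one of those counted. As for a further pair of this class, take the gap in the gas phase as the estimate of the gap in the conductor-like model of toluene, usually to within 1.3 kcal/mol; a single barrier moves further, though by less than twice as much: 1.3 kcal/mol in the median against 0.7 kcal/mol; how true the continuum model is lies outside these numbers. The gap of this pair moves by 1.6 kcal/mol, which lies beyond the 1.3 kcal/mol that covers eight cases of ten; and the order stands: the lower barrier is the benzyl member's in the gas phase and in the conductor-like model of toluene.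

How often such an estimate holds was counted on some computed cases of the class; for further cases it may hold less often.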